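In `C[N:9]=[C:6]=NC1CCC1.[O:5]=[CH:1][OH:7]>>C[NH:9]/[C:6](=N/C1CCC1)[O:5][CH:1]=[O:7]`, two bonds have to be made, N9-H7 and C6-O5, and one has to be broken, O7-H7. As drawn, from left to right, this step is an addition of a carboxylic acid to a carbodiimide over a ring of six, giving the O-acylisourea. The left side holds two molecules. One is the carbodiimide `C[N:9]=[C:6]=NC1CCC1`, in which C6 is the central carbon, double-bonded to N9 on one side and to a second nitrogen on the other. N9 carries a methyl group. The second nitrogen carries a cyclobutyl group, a ring of four carbons. The other molecule is formic acid, `[O:5]=[CH:1][OH:7]`, in which C1 bears one hydrogen, a double bond to O5 and a single bond to O7, and O7 holds H7. The right side holds one molecule, `C[NH:9]/[C:6](=N/C1CCC1)[O:5][CH:1]=[O:7]`. H7 passes from O7 to N9. O5, the carbonyl oxygen of the acid, is the atom that bonds to C6. C1-O7 rises to a double bond, which makes O7 the carbonyl oxygen of the product. O5-C1 drops to a single bond, and N9-C6 drops to a single bond. In the product, C6 carries O5, N9 and the doubly bound cyclobutyl nitrogen, N9 carries the methyl group and the former H7, and O5 links C6 to C1. The geometries come from B3LYP-D3(BJ)/def2-SVP and stay the same at both levels; all energies are electronic energies in the gas phase; by reaction energy is meant the difference between the separate, relaxed molecules of the two sides. For this step the calculation gives a reaction energy of -17.0 kcal/mol at M06-2X/def2-TZVP and of -17.7 kcal/mol at ωB97M-V/def2-TZVP: the reaction energy shifts by -0.7 kcal/mol. Within the class, over 71 counted steps, the median shift is -1.1 kcal/mol and eight of ten fall between -1.4 kcal/mol and -0.8 kcal/mol; this step is not among those counted; it lies over that span. On a further step of the class, take 1.1 kcal/mol off its reaction energy at M06-2X/def2-TZVP to estimate the one at ωB97M-V/def2-TZVP, usually to within 0.3 kcal/mol, that span's farthest reach from its median; that margin is on the change of level alone. For this step the rule yields -17.0 kcal/mol less 1.1 kcal/mol, that is -18.1 kcal/mol; the value computed at ωB97M-V/def2-TZVP is -17.7 kcal/mol; the difference, 0.4 kcal/mol, is outside the margin; if the 1.1 kcal/mol is left out, the gap comes to 0.7 kcal/mol.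

How often such an estimate holds was counted on some computed cases of the class; for further cases it may hold less often.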